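The five-membered ring of `Oc1n[c:4]([NH2:1])[n:3][nH]1` carries an amino group on C4, with N1 as its nitrogen. Next to C4 in the ring stands N3, a nitrogen that bears no hydrogen. The other ring neighbour of N3 is a nitrogen with a hydrogen, and the hydroxyl group sits on the ring carbon that lies one ring nitrogen away from C4. The step is drawn as `Oc1n[c:4]([NH2:1])[n:3][nH]1>>O[c+]1[n-][c+:4]([NH-:1])[nH:3][nH]1`. Read from left to right, H1 leaves the amino group and ends on N3: the N1-H1 bond breaks and the N3-H1 bond forms. N1 and N3 are both bonded to C4, and at the saddle point the reacting atoms N1, H1, N3 and C4 form a ring of four atoms. The product as drawn has a negative formal charge on N1 and a positive one on C4, with a further pair of opposite charges in the ring.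

The saddle point and the minima on both sides were optimised at B3LYP-D3(BJ)/def2-SVP in gas phase. Every other level here is a single point on those geometries. How high is the barrier to this shift of H1, what is the reaction energy, and how far do these numbers differ from level to level?

Energies are given in electronic energy at B3LYP-D3(BJ)/def2-SVP in the gas phase, unless something else is named, and a barrier is counted from the minimum at the reactant end of the path. For the transfer from N1 to N3, the calculation finds a barrier of 63.8 kcal/mol in electronic energy above the minimum at the reactant end of the path at B3LYP-D3(BJ)/def2-SVP in the gas phase. The same step carries an 18.2 kcal/mol reaction energy in electronic energy between the minima at the two ends of the path at B3LYP-D3(BJ)/def2-SVP in the gas phase.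

The next level keeps the basis set of the geometry's own level. Its single point yields a barrier of 63.9 kcal/mol in electronic energy above the minimum at the reactant end of the path at B3LYP/def2-SVP//B3LYP-D3(BJ)/def2-SVP in the gas phase. For the two ends of the step it yields an 18.6 kcal/mol reaction energy in electronic energy between the minima at the two ends of the path at B3LYP/def2-SVP//B3LYP-D3(BJ)/def2-SVP in the gas phase. What is the shift in the barrier? Going from B3LYP-D3(BJ)/def2-SVP to B3LYP/def2-SVP//B3LYP-D3(BJ)/def2-SVP, in electronic energy in the gas phase, moves the barrier, counted from the minimum at the reactant end of the path, by 0.1 kcal/mol, which counts as about the same.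

The remaining two levels share one basis set, a different one from the two levels above. Taking the first of these, the computed step has a barrier of 66.7 kcal/mol in electronic energy above the minimum at the reactant end of the path at M06-2X/def2-TZVP//B3LYP-D3(BJ)/def2-SVP in the gas phase. Its two ends are separated by an 18.4 kcal/mol reaction energy in electronic energy between the minima at the two ends of the path at M06-2X/def2-TZVP//B3LYP-D3(BJ)/def2-SVP in the gas phase. Against the geometry's own level, going from B3LYP-D3(BJ)/def2-SVP to M06-2X/def2-TZVP//B3LYP-D3(BJ)/def2-SVP, in electronic energy in the gas phase, raises the barrier, counted from the minimum at the reactant end of the path, by 2.9 kcal/mol.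

The last single point returns a barrier of 65.9 kcal/mol in electronic energy above the minimum at the reactant end of the path at ωB97M-V/def2-TZVP//B3LYP-D3(BJ)/def2-SVP in the gas phase. The step then carries a 17.8 kcal/mol reaction energy in electronic energy between the minima at the two ends of the path at ωB97M-V/def2-TZVP//B3LYP-D3(BJ)/def2-SVP in the gas phase. Finally, going from B3LYP-D3(BJ)/def2-SVP to ωB97M-V/def2-TZVP//B3LYP-D3(BJ)/def2-SVP, in electronic energy in the gas phase, raises the barrier, counted from the minimum at the reactant end of the path, by 2.1 kcal/mol.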